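Take the two molecules as drawn, and look first at what sits on the reacting atoms. On one side you have `[CH3:3][OH:5]`: C3 carries three hydrogens, H3 among them, and O5, which carries H5. On the other side you have `CC(C)(c1ccco1)[CH:8]=[O:6]`: C8 carries one hydrogen and a double bond to O6, and its neighbour is a carbon with two methyl groups and a five-membered ring that contains one oxygen. Written as one line, the step is `[CH3:3][OH:5].CC(C)(c1ccco1)[CH:8]=[O:6]>>[CH2:3]=[O:5].CC(C)(c1ccco1)[CH2:8][OH:6]`.

The step drawn here, read from left to right, is an uncatalysed transfer of two hydrogens from an alcohol to a carbonyl group.

Which bonds must change? Two bonds form, H3-C8 and H5-O6, and two break, H3-C3 and O5-H5. As drawn, C3-O5 rises to a double bond and C8-O6 drops to a single bond.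

What would you expect from these drawings alone? From these structures the forecaster reasoned that H5 should move easily between the two oxygens, and that the shift of H3 should be the hard part. It concluded that the path would run in two stages within one barrier. The breaking of H3-C3 would run ahead of the forming of H3-C8. The forecaster judged that the step would be uphill, and that the transition state would be late. The forecaster reasoned that the barrier should be high because no metal or acid would assist the carbonyl group.

Now follow the path with me. For the energies, barriers are counted from the complex of the two partners; unless something else is named they are given in electronic energy, in the gas phase, at B3LYP-D3(BJ)/def2-SVP. For the bonds, the bond orders are of Wiberg's kind, in the IAO basis and the charges are IAO charges.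

Start by watching H3 and H5: at 2% of the stretch of the path in which the bonds change the electronic energy at B3LYP-D3(BJ)/def2-SVP in the gas phase is 11.1 kcal/mol above the complex of the two partners, with H3-C8 at 1.91 Å (bond order 0.05), H5-O6 at 1.65 Å (0.10), H3-C3 at 1.11 Å (0.90), O5-H5 at 0.98 Å (0.77).

Where does the transition state lie? The transition state comes at 49% of the stretch of the path in which the bonds change.

How high is that crest? The calculation gives a 35.6 kcal/mol barrier in electronic energy above the complex of the two partners at ωB97M-V/def2-TZVP//B3LYP-D3(BJ)/def2-SVP in the gas phase. Beside it stands a 31.3 kcal/mol barrier in electronic energy above the complex of the two partners at B3LYP-D3(BJ)/def2-SVP in the gas phase. The blind forecast of 38.0 kcal/mol for the barrier in electronic energy above the complex of the two partners at B3LYP-D3(BJ)/def2-SVP in the gas phase lies 6.7 kcal/mol over the calculated value.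

On the position of the crest, the blind forecast that the transition state would be late does not hold: judged by how far the bond changes have come at the transition state, 51% on average (under 40% early, over 60% late), the transition state is central; the per cent of the stretch says where it lies on the way, which is another measure.

And do the four bonds change together or one after the other? At the transition state, H3-C8, H5-O6, H3-C3 and O5-H5 are about equally far along. The blind forecast that H3-C3 would change before H3-C8 along the path stays open: the calculation does not settle it.

For the shape of the whole path, the forecast that the path would run in two stages does not hold: the path runs in one stage.

Then check H3 and H5 again: at 98% of the stretch of the path in which the bonds change the electronic energy at B3LYP-D3(BJ)/def2-SVP in the gas phase is 14.8 kcal/mol above the complex of the two partners, with H3-C8 at 1.11 Å (bond order 0.88), H5-O6 at 0.98 Å (0.78), H3-C3 at 1.88 Å (0.06), O5-H5 at 1.69 Å (0.09).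

The point at 98% of that stretch is not the path's end: its energy stands 7.4 kcal/mol above the minimum at the product end of the path. The step as drawn carries a 7.4 kcal/mol reaction energy in electronic energy between the minima at the two ends of the path at B3LYP-D3(BJ)/def2-SVP in the gas phase.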